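The drawings come first: `O1[C@H]([C@@H]([C@H](O)[C@H]1CO)O)n1c([C:7]#[CH:4])nc2c(N)ncnc12.c1cc(ccc1F)C[N:8]=[N+:3]=[N-:5]>>C([C@H]1O[C@H]([C@H](O)[C@@H]1O)n1c(-[c:7]2[cH:4][n:8](Cc3ccc(F)cc3)[n:3][n:5]2)nc2c(N)ncnc21)O`. In the substrate, C7 is bonded to the purine carbon between two ring nitrogens, and the terminal carbon C4 bears a hydrogen. In the fluorobenzyl azide, N8 is bonded to the benzylic carbon, N3 is the central nitrogen and N5 is the terminal one. In the product, C4 is bonded to N8, C7 is bonded to N5, and N3 stands between N8 and N5. C4-N8 forms and C7-N5 forms.

This is a cycloaddition of an azide to a terminal alkyne that gives the 1,4-triazole.

What would somebody expect from these drawings? The forecaster had the structures, the changing bonds, the method and what was asked, but no number. The forecaster reasoned that the purine would polarise the triple bond slightly and make C4 the more electrophilic carbon. The forecaster thought that N8 should be the more nucleophilic end of the azide. It concluded that C4-N8 should be the more advanced bond and the shorter one at the transition state, while C7-N5 should be the longer.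

How high should the barrier be? The forecaster argued that the azide would have to bend and the alkyne would have to distort, and that the developing orbital interaction would repay this cost only in part. It reasoned that the purine would lower the barrier a little by narrowing the orbital gap. The forecaster thought that the fluorobenzyl ring could stack on the purine or contact the sugar hydroxyl groups in the gas phase, and that this would stabilise the transition state. From these terms the forecaster inferred a value for the barrier.

How high is the climb in the calculation?

A neural network potential named OrbMol v2 produced both geometries and energies. The potential mimics ωB97M-V/def2-TZVPD. A small network taught on like steps at the potential's target DFT level corrected both geometries and energies.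

Barriers count from the separate molecules, in gas-phase electronic energy. For this step the calculation arrives at a barrier of 14.2 kcal/mol. The blind guess of 15.0 kcal/mol for the barrier turned out 0.8 kcal/mol too high. The path began from a single initial conformer.

And the step as a whole? The two sides stand apart with a -77.9 kcal/mol reaction energy between the separated, relaxed molecules of both sides.

How far have the bonds changed at the transition state? GFN2-xTB supplied charges and Wiberg bond orders. Between the two molecules the saddle point shows a bond order of 0.29 for C4-N8 at the transition state and a bond order of 0.22 for C7-N5. Within them it has a bond order of 2.53 for C4-C7, a bond order of 1.44 for N8-N3 and a bond order of 2.14 for N3-N5.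

What remains is the distances. The product has C4-N8 at 1.34 Å in the path's last minimum and a C7-N5 distance of 1.36 Å at the product end. The computed saddle point shows a C4-N8 distance of 2.06 Å. The guess of 2.05 Å for C4-N8 ended up 0.01 Å too short. Its other new contact comes out as a C7-N5 distance of 2.23 Å in the transition structure. The forecast of 2.27 Å for C7-N5 proved 0.04 Å too long.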